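The question is which bonds change in the step `CO[B:5](OC)[CH2:7][C:8]#[CH:3].COC(=O)[CH:6]=[O:1]>>COC(=O)[C@@H:6]([CH:3]=[C:8]=[CH2:7])[O:1][B:5](OC)OC` and how this step stands in its class. C3-C6 and B5-O1 have to be made, and C7-B5 has to be broken. As drawn, from left to right, this step is a propargylboration of an aldehyde, in which the far end of the triple bond takes the carbonyl carbon over a ring of six. On the left stand two molecules. In the boron partner, B5 bears two methoxy groups and the methylene carbon C7; C7 is joined to C8, and C8 is triple-bonded to the terminal carbon C3, which carries one hydrogen. In the carbonyl partner, C6 is double-bonded to O1 and also carries one hydrogen and a methyl ester group. On the right stands one molecule. C3-C8 drops to a double bond, C8-C7 rises to a double bond, and O1-C6 drops to a single bond. C3, C8 and C7 now form an allene whose methylene end is C7. C6 carries four different groups, namely hydrogen, the ester group, O1 and C3, and the product is drawn as one stereoisomer at that carbon. B5 passes from C7 to O1, and in the product it is bonded to three oxygens: O1 and those of the two methoxy groups. All energies are electronic energies in the gas phase; both levels are run on one set of geometries, from B3LYP-D3(BJ)/def2-SVP; reaction energies are differences between the separate, relaxed molecules of the two sides. This step's reaction energy reads -51.7 kcal/mol at M06-2X/def2-TZVP and -49.9 kcal/mol at ωB97M-V/def2-TZVP: the reaction energy shifts by +1.8 kcal/mol. For this class (34 counted steps), the same change of level shifts the reaction energy by +1.7 kcal/mol in the median, by +1.4 kcal/mol to +2.3 kcal/mol in eight of ten; this step is among those counted and lies inside that span. For a further step in this class, the reaction energy at ωB97M-V/def2-TZVP is estimated as the one at M06-2X/def2-TZVP plus 1.7 kcal/mol, allowing 0.6 kcal/mol, as far as that span reaches from the median; what the margin covers is the shift's spread among the counted steps, not the error of either level. For this step the rule yields -51.7 kcal/mol plus 1.7 kcal/mol, that is -50.0 kcal/mol; at ωB97M-V/def2-TZVP the calculation gives -49.9 kcal/mol, 0.1 kcal/mol away, inside the margin.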